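As drawn, the nucleophile `CC(C)[O-:3]` carries its formal negative charge on O3, an oxygen attached to a carbon with two methyl groups. The electrophile `[Br:5][CH2:6]C1CC1` has a methylene carbon, C6, bonded to Br5 on one side and to a three-membered carbon ring on the other. The labelled equation is `CC(C)[O-:3].C1CC1[CH2:6][Br:5]>>CC(C)[O:3][CH2:6]C1CC1.[Br-:5]`. In it O3-C6 forms and C6-Br5 breaks, giving the ether `CC(C)OCC1CC1` and free bromide.

The forecaster reasoned that a primary carbon would leave the approach of the oxygen open. It reasoned that the ring next to C6 and the two methyl groups of the alkoxide would each add some cost, while the ring might also support developing positive character at the reacting carbon. The forecaster judged the bromide to be a leaving group whose bond should stretch easily. For the reaction energy, the forecaster argued that a stronger bond to oxygen would replace a weaker bond to bromine, and that the charge would be better accommodated on the large halide. It thought that the continuum would favour the small alkoxide and would trim the energy released.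

A convention is needed before any value: energies are given in electronic energy at ωB97M-V/def2-TZVP//B3LYP-D3(BJ)/ma-def2-SVP (with p functions on hydrogen) in a conductor-like polarizable continuum model of acetonitrile, unless something else is named, and a barrier is counted from the separated molecules; the geometries were optimised in that medium too. On these terms the saddle point stands at a 5.6 kcal/mol barrier in electronic energy above the separated molecules at ωB97M-V/def2-TZVP//B3LYP-D3(BJ)/ma-def2-SVP (with p functions on hydrogen) in a conductor-like polarizable continuum model of acetonitrile. The blind forecast of 18.0 kcal/mol for the barrier in electronic energy above the separated molecules at ωB97M-V/def2-TZVP//B3LYP-D3(BJ)/ma-def2-SVP (with p functions on hydrogen) in a conductor-like polarizable continuum model of acetonitrile came out 12.4 kcal/mol too high. For the balance between the two sides, the blind forecast of -30.0 kcal/mol for the reaction energy in electronic energy between the separate, relaxed molecules of the two sides at ωB97M-V/def2-TZVP//B3LYP-D3(BJ)/ma-def2-SVP (with p functions on hydrogen) in a conductor-like polarizable continuum model of acetonitrile came out 24.4 kcal/mol too high.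

The same saddle point can be quoted in other kinds of energy. With vibrational zero-point terms included, the calculation has a 5.7 kcal/mol barrier in electronic energy with zero-point energy above the separated molecules at ωB97M-V/def2-TZVP//B3LYP-D3(BJ)/ma-def2-SVP (with p functions on hydrogen) in a conductor-like polarizable continuum model of acetonitrile. The enthalpy of activation is the difference in enthalpy between the transition state and the chosen starting point, that is, the electronic energy supplemented by zero-point and thermal terms. Here it appears as a 6.1 kcal/mol barrier in enthalpy above the separated molecules at ωB97M-V/def2-TZVP//B3LYP-D3(BJ)/ma-def2-SVP (with p functions on hydrogen) in a conductor-like polarizable continuum model of acetonitrile. The step to free energy comes next, with a 16.0 kcal/mol barrier in free energy (harmonic, 1 atm) above the separated molecules at ωB97M-V/def2-TZVP//B3LYP-D3(BJ)/ma-def2-SVP (with p functions on hydrogen) in a conductor-like polarizable continuum model of acetonitrile. Treating the low modes differently yields a 17.4 kcal/mol barrier in free energy (low modes after Grimme, 1 atm) above the separated molecules at ωB97M-V/def2-TZVP//B3LYP-D3(BJ)/ma-def2-SVP (with p functions on hydrogen) in a conductor-like polarizable continuum model of acetonitrile. Changing the standard state as well leads to a 15.5 kcal/mol barrier in free energy (low modes after Grimme, 1 M) above the separated molecules at ωB97M-V/def2-TZVP//B3LYP-D3(BJ)/ma-def2-SVP (with p functions on hydrogen) in a conductor-like polarizable continuum model of acetonitrile.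

There remains the question of where the count begins. The two partners form a complex ahead of the saddle point, and from that zero the computed value is a 10.6 kcal/mol barrier in electronic energy above the complex of the two partners at ωB97M-V/def2-TZVP//B3LYP-D3(BJ)/ma-def2-SVP (with p functions on hydrogen) in a conductor-like polarizable continuum model of acetonitrile. In free energy the corresponding figure is a 10.2 kcal/mol barrier in free energy (low modes after Grimme, 1 M) above the complex of the two partners at ωB97M-V/def2-TZVP//B3LYP-D3(BJ)/ma-def2-SVP (with p functions on hydrogen) in a conductor-like polarizable continuum model of acetonitrile. At the level of the geometry optimisation, counted from the complex of the two partners the barrier in electronic energy at B3LYP-D3(BJ)/ma-def2-SVP (with p functions on hydrogen) in a conductor-like polarizable continuum model of acetonitrile is 3.9 kcal/mol higher than counted from the separated molecules. Keep basis-set superposition in mind: with a double-zeta basis, partners that sit close use each other's basis functions, so the complex and the saddle point both come out a few kcal/mol too low relative to the separated molecules.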